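Three bonds concern you in `FC(F)(F)[C:7](C(F)(F)F)=[O+:6][O-:8].Fc1ccccc1C[OH:1]>>Fc1ccccc1C[O:1][C:7](C(F)(F)F)(C(F)(F)F)[O:6][OH:8]`: C7-O1 forms, O8-H1 forms, and O1-H1 breaks. The step drawn here, read from left to right, is an addition of the O-H bond of a single water or alcohol molecule across a carbonyl oxide, computed in the gas phase. Partner A is `[O-:8][O+:6]=[C:7](C(F)(F)F)C(F)(F)F`, which bears O6, C7 and O8, and partner B is `[OH:1]Cc1ccccc1F`, which bears O1 and H1.

Now read the drawing with me. What sits on the reacting atoms? C7 carries two trifluoromethyl groups and is tied to O6, and O6 is tied in turn to O8 at the end of the chain. O6 bears a formal positive charge and O8 a formal negative one. In the other molecule, O1 holds H1 and a methylene carbon, and that carbon stands on a benzene ring with a fluorine on the neighbouring ring carbon. Between C7 and O6 the drawing shows a double bond on the left and a single bond on the right, so C7-O6 drops to a single bond. Notice where the atoms go: H1 leaves O1 and ends on O8, while O1 ends on C7.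

That leaves you three questions. How far has each bond come at the transition state? Which partner gives electrons, and what does it cost to bend each one into shape? How high is the barrier, and where does the step end?

Start with the geometry. Where does the hydrogen begin? On O1, with an O1-H1 distance of 0.97 Å at the reactant end of the path. The optimised structure of the transition state has lengths of 2.01 Å for C7-O1 and 1.63 Å for O8-H1 and 1.03 Å for O1-H1 at the transition state.

For the progress of each bond you need a scale: by bond order is meant the Wiberg bond order in the IAO basis, by charge the IAO charge, at B3LYP-D3(BJ)/def2-SVP. How far has each bond gone? C7-O1 has made 29% of its change in bond order at the transition state. On the hydrogen's side, O8-H1 has made 20% of its change in bond order, and O1-H1 has made 18% of its change in bond order. At the transition state, O8-H1 and O1-H1 are about equally far along. On average the three forming and breaking bonds stand at 22% of their change in bond order at the transition state. Where between the two ends does that put the structure? The transition state is early, and the path runs in one stage.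

Which partner gives electrons? Partner B has given up 0.15 e of charge at the transition state, and partner A has taken up 0.15 e of charge at the transition state. Look at the frontier orbitals next: the gap from the HOMO of partner A to the LUMO of partner B at B3LYP-D3(BJ)/def2-SVP, 7.3 eV, is larger than the gap from the HOMO of partner B to the LUMO of partner A at B3LYP-D3(BJ)/def2-SVP, 2.8 eV.

Now you come to the energies. Here the level is ωB97M-V/def2-TZVP//B3LYP-D3(BJ)/def2-SVP in the gas phase, energies are told in electronic energy and a barrier is measured from the separated molecules, save where something else is named. What does the bending cost? The electronic distortion energy of partner A at B3LYP-D3(BJ)/def2-SVP in the gas phase, 16.0 kcal/mol, is larger than that of partner B, 5.6 kcal/mol. Once bent, the two partners meet with an electronic interaction energy of -30.8 kcal/mol between the two distorted partners at the transition state at B3LYP-D3(BJ)/def2-SVP in the gas phase.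

How high is the barrier, then? The calculation gives a -5.6 kcal/mol barrier in electronic energy above the separated molecules at ωB97M-V/def2-TZVP//B3LYP-D3(BJ)/def2-SVP in the gas phase. Beside it stands a 2.8 kcal/mol barrier in electronic energy above the complex of the two partners at ωB97M-V/def2-TZVP//B3LYP-D3(BJ)/def2-SVP in the gas phase. The separated molecules first bind to a complex that lies 8.4 kcal/mol below them; the saddle point lies above that complex and below the separated molecules: hence the minus sign.

Where does the step end? It ends with a reaction energy of -63.7 kcal/mol in electronic energy between the separate, relaxed molecules of the two sides at ωB97M-V/def2-TZVP//B3LYP-D3(BJ)/def2-SVP in the gas phase.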